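At the reactant end of the path no bond has started to change. Here is the step from left to right, with the reacting atoms numbered: `N#C[C:9]1=[C:11](C#N)[C@:5]2(c3cc(F)cc(F)c3)[CH:2]=[CH:4][C@H:6]1[CH2:8][CH2:7]2>>N#C[c:9]1[c:11](C#N)[c:5](-c2cc(F)cc(F)c2)[cH:2][cH:4][cH:6]1.[CH2:8]=[CH2:7]`. The step drawn here, read from left to right, is a retro-Diels-Alder loss of an alkene from a bicyclooctadiene to an arene.

Take the left-hand molecule as drawn. It is a cage of eight ring carbons with two bridgehead atoms, C5 and C6, joined by three bridges of two carbons each. One bridge is C11 and C9, held by a double bond, and each of these two carbons carries a cyano group. The second bridge is C2 and C4, also held by a double bond, and each of these carries a hydrogen. The third is C7 and C8, two methylene groups joined by a single bond. Walking around the cage, C5 is tied to C11, C2 and C7, and C6 is tied to C9, C4 and C8.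

The two bridgeheads differ. C5 has no hydrogen: its fourth bond goes to a phenyl ring with fluorine atoms in both meta positions. C6 carries a hydrogen as its fourth substituent. The cyano group on C11 stands next to the phenyl-bearing carbon, and the cyano group on C9 stands next to the carbon with the hydrogen.

On the right stand two molecules. One is ethene, made of C7 and C8. The other is a benzene ring, made of the six carbons that remain, in the order C5, C11, C9, C6, C4 and C2 around the ring. It keeps every group it had: cyano groups on C9 and C11, the fluorinated phenyl ring on C5, and hydrogens on C6, C4 and C2. No bond to a cyano group, to the phenyl ring or to a hydrogen changes in the step.

To get there, two bonds break: C5-C7 and C6-C8. Both are single bonds running from a bridgehead into the saturated bridge. C8-C7 rises to a double bond, and that is the ethene. In the six-membered ring, C5-C11, C5-C2, C9-C6 and C6-C4, drawn single in the reactant, gain double-bond character, and C11-C9 and C4-C2, drawn double, end up as ring bonds of the benzene ring. The breaking bond C5-C7 ends on the phenyl-bearing carbon and the breaking bond C6-C8 ends on the carbon with the hydrogen, and in this the two differ as drawn.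

Counted from the minimum at the reactant end of the path, the energies are electronic, at B3LYP-D3(BJ)/def2-SVP in the gas phase; how far a bond has come is measured by the share made of its change in Wiberg bond order from end to end of the path. The step has a barrier of 30.1 kcal/mol and a reaction energy of -5.2 kcal/mol. The saddle point has C5-C7 at 2.19 Å (bond order 0.43) and C6-C8 at 2.01 Å (bond order 0.52). On the mean the two breaking bonds have come 50% of their way at the saddle point; the 43 steps of its class computed alike show a median of 50%, eight of ten between 49% and 50%: this step lies at the upper edge of that span, within a point of its end. Up to a reaction energy of -10.3 kcal/mol, their median, these steps make up the more downhill half, with saddle points at a median of 49%; the other half at 50%: within a point of each other: in this class the two halves do not part; this step is of the less downhill half. Three classes, computed alike and ordered by their median reaction energies, each with that median and, behind it, the median of how far the bonds have come at its saddle points: a 1,3-dipolar cycloaddition of a nitrile imine to an alkyne, 149 steps: -107.9 kcal/mol, 15%; this step's class, 43 steps: -10.3 kcal/mol, 50%; a 1,3-shift of a silyl group from nitrogen to oxygen, 46 steps: +9.2 kcal/mol, 51%. In this step's class the bonds have come within one point of the class's median in eight of ten or more of the steps: so much to allow for on a next step of the class.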